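`C[C:6]1=[CH:5][CH:7]=[CH:8]C1.COC(=O)C[CH:2]=[O:1]`

I start with the ring of six reacting atoms at the saddle point: C6, C5, C7, C8, C2 and O1. I write the step out: `C[C:6]1=[CH:5][CH:7]=[CH:8]C1.COC(=O)C[CH:2]=[O:1]>>COC(=O)C[C@H:2]1[C@H:8]2C[C@:6](C)([CH:5]=[CH:7]2)[O:1]1`. As drawn, from left to right, this step is a hetero-Diels-Alder reaction of a diene with a heterodienophile.

I read the bonds off the drawing and commit to them. C8-C2 forms. C6-O1 forms. C2-O1 drops to a single bond. C7-C5 rises to a double bond. C8-C7 drops to a single bond. C5-C6 drops to a single bond as well. C6 carries the methyl group. C2 carries the side chain with the ester group. The ring methylene is joined to C6 and C8, and it becomes the one-carbon bridge of the product. That settles the structures.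

Now the geometries. The saddle point and the minima on both sides were optimised at B3LYP-D3(BJ)/def2-SVP. Every other level is a single point on those geometries. I have three questions. How high is the barrier at the level of the geometries? What does each other level give for this saddle point? How large is each shift?

The level is B3LYP-D3(BJ)/def2-SVP in the gas phase, the energies are given in electronic energy and a barrier is counted from the separated molecules, unless something else is named. The path computed for this step runs through the exo saddle point, though the endo one is lower in energy. I begin the count with a barrier of 12.8 kcal/mol at B3LYP-D3(BJ)/def2-SVP in the gas phase, in electronic energy, above the separated molecules. I take the other levels one basis set after another. The calculation yields a barrier of 16.4 kcal/mol at M06-2X/6-311+G(d,p)//B3LYP-D3(BJ)/def2-SVP in the gas phase, in electronic energy, above the separated molecules. With that basis set kept, the next entry is a barrier of 17.3 kcal/mol at ωB97X-D/6-311+G(d,p)//B3LYP-D3(BJ)/def2-SVP in the gas phase, in electronic energy, above the separated molecules. With a new basis set, I reach a barrier of 16.5 kcal/mol at ωB97M-V/def2-TZVP//B3LYP-D3(BJ)/def2-SVP in the gas phase, in electronic energy, above the separated molecules.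

I turn to the other end of the path. Where does the product stand against the two starting molecules? I keep the same order of levels. I start from a -12.8 kcal/mol reaction energy at B3LYP-D3(BJ)/def2-SVP in the gas phase, in electronic energy, between the separate, relaxed molecules of the two sides. Next comes a -15.8 kcal/mol reaction energy at M06-2X/6-311+G(d,p)//B3LYP-D3(BJ)/def2-SVP in the gas phase, in electronic energy, between the separate, relaxed molecules of the two sides. The entry after it is a -13.5 kcal/mol reaction energy at ωB97X-D/6-311+G(d,p)//B3LYP-D3(BJ)/def2-SVP in the gas phase, in electronic energy, between the separate, relaxed molecules of the two sides. The calculation closes this series with a -16.0 kcal/mol reaction energy at ωB97M-V/def2-TZVP//B3LYP-D3(BJ)/def2-SVP in the gas phase, in electronic energy, between the separate, relaxed molecules of the two sides.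

That leaves the shifts of the barrier, each taken against the level of the geometries. I go through them in the same order. From B3LYP-D3(BJ)/def2-SVP to M06-2X/6-311+G(d,p)//B3LYP-D3(BJ)/def2-SVP the barrier, counted from the separated molecules, rises by 3.6 kcal/mol; both barriers are in electronic energy in the gas phase. For the next level, from B3LYP-D3(BJ)/def2-SVP to ωB97X-D/6-311+G(d,p)//B3LYP-D3(BJ)/def2-SVP the barrier, counted from the separated molecules, rises by 4.5 kcal/mol; both barriers are in electronic energy in the gas phase. And for the third level, from B3LYP-D3(BJ)/def2-SVP to ωB97M-V/def2-TZVP//B3LYP-D3(BJ)/def2-SVP the barrier, counted from the separated molecules, rises by 3.7 kcal/mol; both barriers are in electronic energy in the gas phase.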